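`N#CC[C:4](CC#N)=[S:7].C1CC1[C:8](=[O:3])[O:9][OH:2]`

Two cyanomethyl groups sit on the thiocarbonyl carbon C4, and C4 is doubly bonded to the sulfur S7, which carries nothing else. The partner is a peracid: a cyclopropane ring sits on the carbonyl carbon C8, which also bears the carbonyl oxygen O3 and the peroxy oxygen O9. O9 is bonded to O2, and O2 to the hydrogen H2. The atoms O3, C8, O9, O2 and H2 therefore form one connected chain, with O3 at one end and H2 at the other. The step as drawn is `N#CC[C:4](CC#N)=[S:7].C1CC1[C:8](=[O:3])[O:9][OH:2]>>N#CC[C:4](CC#N)=[S:7]=[O:2].C1CC1[C:8]([OH:3])=[O:9]`. As drawn, from left to right, this step is an oxidation of a thiocarbonyl compound at sulfur to a sulfine (a thiocarbonyl oxide) by a peracid. Two bonds form, S7-O2 and H2-O3, and two break, O2-H2 and O2-O9. C8-O3 drops to a single bond and O9-C8 rises to a double bond. The carbonyl oxygen O3 of the peracid thus ends as the hydroxyl oxygen of the acid, and O9 as its carbonyl oxygen. Neither the cyclopropane ring nor the cyano groups carries a reacting atom in the drawing.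

The drawing carries no energy. How high is the saddle point between these two sides? Does that height stay one number when the geometries stay fixed and the method for the energy changes? And where does the step end?

As a reference for all that comes, energies are given in electronic energy at ωB97M-V/def2-TZVP//B3LYP-D3(BJ)/def2-SVP in the gas phase and a barrier is counted from the separated molecules, unless something else is named. For the saddle point of this step, the calculation finds a barrier of 21.3 kcal/mol in electronic energy above the separated molecules at ωB97M-V/def2-TZVP//B3LYP-D3(BJ)/def2-SVP in the gas phase. The same structures can be carried through other methods. On the geometries optimised at B3LYP-D3(BJ)/def2-SVP, the saddle point's and those of the minima on both sides, the barrier in electronic energy above the separated molecules in the gas phase comes to 9.5 kcal/mol at B3LYP-D3(BJ)/def2-SVP, 24.5 kcal/mol at M06-2X/def2-TZVP, 13.1 kcal/mol at PBE0-D3(BJ)/def2-SVP, 13.4 kcal/mol at PBE0-D3(BJ)/def2-TZVP and 21.3 kcal/mol at ωB97M-V/def2-TZVP. Three of these values can also be read, pair by pair, against the method that produced the geometries. For the first pair, set against B3LYP-D3(BJ)/def2-SVP, M06-2X/def2-TZVP//B3LYP-D3(BJ)/def2-SVP raises the barrier, counted from the separated molecules, by 15.0 kcal/mol; both barriers are in electronic energy in the gas phase. For the second pair, set against B3LYP-D3(BJ)/def2-SVP, PBE0-D3(BJ)/def2-SVP//B3LYP-D3(BJ)/def2-SVP raises the barrier, counted from the separated molecules, by 3.6 kcal/mol; both barriers are in electronic energy in the gas phase. For the third pair, set against B3LYP-D3(BJ)/def2-SVP, PBE0-D3(BJ)/def2-TZVP//B3LYP-D3(BJ)/def2-SVP raises the barrier, counted from the separated molecules, by 3.9 kcal/mol; both barriers are in electronic energy in the gas phase.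

There remains the far end of the path. The step has a -52.3 kcal/mol reaction energy in electronic energy between the minima at the two ends of the path at ωB97M-V/def2-TZVP//B3LYP-D3(BJ)/def2-SVP in the gas phase. The path shows a -42.9 kcal/mol reaction energy in electronic energy between the minima at the two ends of the path at B3LYP-D3(BJ)/def2-SVP in the gas phase.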